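`CS/[CH:2]=[CH:4]/[CH:6]=[CH2:7].O=C1NC(=O)[CH:5]=[CH:9]1`

Two new bonds have to be made, C7-C9 and C2-C5, in `CS/[CH:2]=[CH:4]/[CH:6]=[CH2:7].O=C1NC(=O)[CH:5]=[CH:9]1>>CS[C@H:2]1[CH:4]=[CH:6][CH2:7][C@@H:9]2C(=O)NC(=O)[C@H:5]12`. C9-C5 drops to a single bond. C4-C2 drops to a single bond. C7-C6 drops to a single bond. C6-C4 rises to a double bond. C2, C4, C6, C7, C9 and C5 close a ring of six atoms. The step drawn here, read from left to right, is a Diels-Alder reaction. The transition state is exo.

How high is this step? Which number do I quote as its barrier? How far does that number move with the kind of energy, with the level and with the medium?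

I fix my convention now: unless something else is named, an energy here is an electronic energy at ωB97M-V/def2-TZVP on geometries from B3LYP-D3(BJ)/def2-SVP in the gas phase and a barrier is counted from the separated molecules. The calculation gives the saddle point a 13.7 kcal/mol barrier above the separated molecules, in electronic energy at ωB97M-V/def2-TZVP//B3LYP-D3(BJ)/def2-SVP in the gas phase. That is my starting number.

Now I walk through the kinds of energy. Next comes a 15.6 kcal/mol barrier above the separated molecules, in electronic energy with zero-point energy at ωB97M-V/def2-TZVP//B3LYP-D3(BJ)/def2-SVP in the gas phase. After it I write down a 14.7 kcal/mol barrier above the separated molecules, in enthalpy at ωB97M-V/def2-TZVP//B3LYP-D3(BJ)/def2-SVP in the gas phase.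

The free energy of activation is the difference in free energy between the saddle point and the separated molecules. For this step I note a 29.3 kcal/mol barrier above the separated molecules, in free energy (harmonic, 1 atm) at ωB97M-V/def2-TZVP//B3LYP-D3(BJ)/def2-SVP in the gas phase. The low modes are the next switch, and I arrive at a 29.5 kcal/mol barrier above the separated molecules, in free energy (low modes after Grimme, 1 atm) at ωB97M-V/def2-TZVP//B3LYP-D3(BJ)/def2-SVP in the gas phase. The standard state is the last switch. I take down a 27.4 kcal/mol barrier above the separated molecules, in free energy (harmonic, 1 M) at ωB97M-V/def2-TZVP//B3LYP-D3(BJ)/def2-SVP in the gas phase. Beside it I put a 27.6 kcal/mol barrier above the separated molecules, in free energy (low modes after Grimme, 1 M) at ωB97M-V/def2-TZVP//B3LYP-D3(BJ)/def2-SVP in the gas phase.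

The geometry's own level gets the same walk. There, the barrier, counted from the separated molecules, rises by 1.9 kcal/mol when electronic energy with zero-point energy takes the place of electronic energy at B3LYP-D3(BJ)/def2-SVP in the gas phase. I also check the standard state there: the barrier, counted from the separated molecules, rises by 13.7 kcal/mol when free energy (harmonic, 1 M) takes the place of electronic energy at B3LYP-D3(BJ)/def2-SVP in the gas phase.

Now I keep the geometries and swap the level. On the geometries optimised at B3LYP-D3(BJ)/def2-SVP, the saddle point's and those of the minima on both sides, the barrier in electronic energy above the separated molecules in the gas phase comes to 5.0 kcal/mol at B3LYP-D3(BJ)/def2-SVP, 10.4 kcal/mol at M06-2X/6-311+G(d,p), 12.0 kcal/mol at ωB97X-D/6-311+G(d,p) and 13.7 kcal/mol at ωB97M-V/def2-TZVP. I take each shift in turn. Set against B3LYP-D3(BJ)/def2-SVP, M06-2X/6-311+G(d,p)//B3LYP-D3(BJ)/def2-SVP raises the barrier, counted from the separated molecules, by 5.4 kcal/mol; both barriers are in electronic energy in the gas phase. Set against B3LYP-D3(BJ)/def2-SVP, ωB97X-D/6-311+G(d,p)//B3LYP-D3(BJ)/def2-SVP raises the barrier, counted from the separated molecules, by 7.0 kcal/mol; both barriers are in electronic energy in the gas phase.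

Continuum media come last. At B3LYP-D3(BJ)/def2-SVP, in electronic energy, a conductor-like polarizable continuum model of toluene in place of the gas phase moves the barrier, counted from the separated molecules, by 1.0 kcal/mol: the two values count as about the same. I keep that solvent and swap the model. At B3LYP-D3(BJ)/def2-SVP, in electronic energy, the SMD (solvation model based on density) continuum model of toluene in place of the gas phase raises the barrier, counted from the separated molecules, by 1.8 kcal/mol. Then I swap the solvent. At B3LYP-D3(BJ)/def2-SVP, in electronic energy, a conductor-like polarizable continuum model of acetonitrile in place of the gas phase raises the barrier, counted from the separated molecules, by 1.7 kcal/mol. One model remains. At B3LYP-D3(BJ)/def2-SVP, in electronic energy, the SMD (solvation model based on density) continuum model of acetonitrile in place of the gas phase raises the barrier, counted from the separated molecules, by 2.1 kcal/mol.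

Now I look at where the step leads. The path shows a reaction energy of -37.8 kcal/mol between the minima at the two ends of the path, in electronic energy at B3LYP-D3(BJ)/def2-SVP in the gas phase. It also shows a reaction energy of -42.1 kcal/mol between the minima at the two ends of the path, in electronic energy at ωB97M-V/def2-TZVP//B3LYP-D3(BJ)/def2-SVP in the gas phase.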